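Put yourself in the forecaster's chair. What could the forecaster see? The structures, the bonds that change, the level, the medium and the question asked, and no number of the calculation. You get the same view of the step: `c1n(C)c(/N=C/[c:8]2[cH:4][c:9]([O:5][C:10](C)(C)[CH:7]=[CH2:3])c(c(c2)O)O)c(n1)C#N>>C1(C=[C:8](/C=N/c2n(C)cnc2C#N)[C@@H:4]([C:9](C=1O)=[O:5])[CH2:3][CH:7]=[C:10](C)C)O`

The change drawn is a Claisen shift of an allyl aryl ether.

What can you read off the drawing? In the reactant, O5 joins the ring carbon C9 to C10, and C10 carries two methyl groups and the vinyl unit of C7 and C3. C3-C4 forms and C10-O5 breaks. In the product, C9 is doubly bonded to O5, C4 carries the new chain, C3-C7 has dropped to a single bond, and C7 and C10 share a double bond.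

How high should the barrier be? The forecaster reasoned that the ring would give up its benzene character in the step, and that this would cost energy. It expected the two methyl groups on C10 to lower that cost. They should weaken the carbon-oxygen bond and stabilise developing positive and radical character at C10. They should also give a more substituted alkene in the product. The forecaster expected only a small influence from the conjugated imine. The forecaster concluded that the barrier should sit appreciably below that of the parent ether.

And the two drawn bonds? The forecaster reasoned that the tertiary centre at C10 should stretch C10-O5 beyond its length in the unsubstituted case. It expected the easier cleavage to keep the forming C3-C4 bond long as well.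

Now to the calculation. How high is the step?

The measure is gas-phase electronic energy, from the minimum on the reactant side.

Both geometries and energies were produced by a neural network potential, OrbMol v2.

The computation returns a 28.3 kcal/mol barrier; the blind guess of 30.0 kcal/mol for the barrier lies 1.7 kcal/mol over the calculated value. This step carries a reaction energy that comes to 1.3 kcal/mol from the first minimum to the last. The barrier comes from one initial conformer.

Next, you look at the bonds themselves. GFN2-xTB provided the bond orders, of Wiberg's kind. At the saddle point the ring side shows a bond order of 1.40 for O5-C9 at the saddle, a bond order of 1.22 for C9-C4 and a bond order of 1.22 for C4-C8. The chain shows a bond order of 1.39 for C7-C10 and a bond order of 1.50 for C3-C7.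

What about the forming bond? In the product you find C3-C4 at 1.57 Å at the path's end. The saddle point shows a bond order of 0.32 for C3-C4 in the transition state. The computed structure has a C3-C4 length of 2.20 Å at the transition state, and the guess of 2.45 Å for C3-C4 is 0.25 Å longer than the calculated value.

And the breaking bond? The reactant has C10-O5 of length 1.46 Å at the path's reactant end. The saddle point shows a bond order of 0.27 for C10-O5 in the transition state. Its geometry has C10-O5 of length 2.12 Å at the transition state, and the guess of 2.40 Å for C10-O5 is 0.28 Å longer than the calculated value. The potential imitates ωB97M-V with def2-TZVPD. The energy of the saddle point was lowered by three tenths of a kcal/mol, a shift fitted to DFT on similar steps.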